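`C[S:3][O:9][C:4]1([C:8]#[C:2]C2CC2)CCCC1`

On the sulfur atom S3 of every member sits a methyl group, and S3 is joined by a single bond to O9. O9 in turn is bound to C4, a ring carbon of a saturated carbocycle, and C4 also carries the alkyne made up of C8 and C2. The group on C2 is the one thing that differs from member to member. The cyclopropyl member shows the plan as drawn: `C[S:3][O:9][C:4]1([C:8]#[C:2]C2CC2)CCCC1>>C[S@:3](=[O:9])[C:2](C1CC1)=[C:8]=[C:4]1CCCC1`.

Across the arrow, a propargylic sulfenate becomes an allenyl sulfoxide. C2-S3 forms and C4-O9 breaks. Further, C8-C4 rises to a double bond and O9-S3 rises to a double bond, while C2-C8 is drawn triple on the left and double on the right. O9 stays on S3 on both sides of the arrow. The reacting atoms C2, C8, C4, O9 and S3 form a ring of five atoms at the transition state.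

The group that varies therefore stands directly on a reacting atom, and it is bound there through carbon in all six members. The methyl group on S3 and the ring at C4 are common to all of them. The members fall into three pairs as drawn. The cyclopropyl member and the 2-furyl member place a ring carbon on C2: a saturated ring of three carbons in `C[S:3][O:9][C:4]1([C:8]#[C:2]C2CC2)CCCC1`, and a ring of five atoms that contains an oxygen in `C[S:3][O:9][C:4]1([C:8]#[C:2]c2ccco2)CCCC1`. The cyano member carries the carbon of a cyano group on C2, `C[S:3][O:9][C:4]1([C:8]#[C:2]C#N)CCCC1`, and the cyanomethyl member has its cyano group set one methylene away from C2, `C[S:3][O:9][C:4]1([C:8]#[C:2]CC#N)CCCC1`. The trifluoromethyl member and the difluoromethyl member put a saturated carbon on C2, bearing three fluorines in `CSOC1(C#CC(F)(F)F)CCCC1` and two in `CSOC1(C#CC(F)F)CCCC1`.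

From these drawings alone, a forecaster could reason toward an order of barriers. The forecaster pictured sulfur attacking C2 as a nucleophile, with C2 as the electrophilic end of the alkyne, a mistake at least for the cyano member, where that end is C8. The forecaster reasoned that the barrier would depend mainly on how receptive the group on C2 made that carbon to sulfur. It expected that withdrawing groups directly on C2 would lower the barrier. The cyano group should then give the lowest barrier, since the forecaster took it to withdraw by induction and by conjugation directly at C2, though its conjugation in fact makes C8, not C2, the electrophilic end. The trifluoromethyl group should come next and the weaker difluoromethyl group should stand behind it. The cyanomethyl group was thought to sit near the middle, since one saturated carbon would dilute the pull of its cyano group. The 2-furyl group should stand above that, since the forecaster reasoned that its donation would make C2 less electrophilic. The cyclopropyl group should give the highest barrier, since the forecaster judged that it had no withdrawing character and would leave C2 least receptive to sulfur.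

What follows is electronic energy at ωB97M-V/def2-TZVP on geometries from B3LYP-D3(BJ)/def2-SVP in the gas phase, with each barrier counted from the minimum at the reactant end of the path, wherever nothing else is named. Turning to the six barriers, the blind forecast that the barriers would rise in the order the cyano member, the trifluoromethyl member, the difluoromethyl member, the cyanomethyl member, the 2-furyl member and the cyclopropyl member does not hold: in rising order of the barrier in electronic energy above the minimum at the reactant end of the path at ωB97M-V/def2-TZVP//B3LYP-D3(BJ)/def2-SVP in the gas phase: the difluoromethyl member, 16.4 kcal/mol; the trifluoromethyl member, 17.6 kcal/mol; the cyanomethyl member, 20.6 kcal/mol; the 2-furyl member, 22.0 kcal/mol, and the cyano member, 22.1 kcal/mol, and the cyclopropyl member, 22.8 kcal/mol, about the same. The calculation adds a range of 6.4 kcal/mol between the lowest and the highest value of the barrier in electronic energy above the minimum at the reactant end of the path at ωB97M-V/def2-TZVP//B3LYP-D3(BJ)/def2-SVP in the gas phase in the series. Set beside it is a range of 2.7 kcal/mol between the lowest and the highest value of the barrier in electronic energy above the minimum at the reactant end of the path at B3LYP-D3(BJ)/def2-SVP in the gas phase in the series.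

A barrier is one number per member, and the question now is which other quantity moves with it from one member to the next. Now the reaction energies. In rising order of the reaction energy in electronic energy between the minima at the two ends of the path at ωB97M-V/def2-TZVP//B3LYP-D3(BJ)/def2-SVP in the gas phase: the trifluoromethyl member, -5.4 kcal/mol, and the difluoromethyl member, -4.6 kcal/mol, about the same; the cyanomethyl member, -2.2 kcal/mol, and the cyano member, -2.0 kcal/mol, about the same; the 2-furyl member, -0.8 kcal/mol, and the cyclopropyl member, -0.3 kcal/mol, about the same. Does the reaction energy go along with the barrier here? Among the six members, in every pair that differs in both, the lower barrier in electronic energy above the minimum at the reactant end of the path at ωB97M-V/def2-TZVP//B3LYP-D3(BJ)/def2-SVP in the gas phase goes with the lower reaction energy between the minima at the two ends of the path; in two further pairs the barrier differs though the reaction energy does not.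

The geometry at the transition state comes next. Charges are IAO charges and bond orders are Wiberg bond orders in the IAO basis, at B3LYP-D3(BJ)/def2-SVP. One measure of that geometry is the length of the breaking bond. In rising order of the length of C4-O9 at the transition state: the difluoromethyl member, 1.76 Å, and the trifluoromethyl member, 1.77 Å, about the same; the cyanomethyl member, 1.93 Å; the cyano member, 1.97 Å, and the 2-furyl member, 1.99 Å, about the same; the cyclopropyl member, 2.03 Å. Does the C4-O9 distance at the transition state go along with the barrier? Among the six members, in every pair that differs in both, the lower barrier in electronic energy above the minimum at the reactant end of the path at ωB97M-V/def2-TZVP//B3LYP-D3(BJ)/def2-SVP in the gas phase goes with the shorter C4-O9 distance at the transition state; in one further pair the barrier differs though that distance does not.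

Bond orders give a second view of the breaking and forming bonds. For the forming bond, in rising order of the share of its change in bond order that C2-S3 has made at the transition state: the cyano member, 35%, and the 2-furyl member, 36%, and the cyclopropyl member, 38%, and the cyanomethyl member, 40%, about the same; the trifluoromethyl member, 50%, and the difluoromethyl member, 55%, about the same. For the breaking bond, C4-O9 has covered 60% of the way to its product bond order at the transition state of the cyclopropyl member, C4-O9 has covered 56% of the way to its product bond order at the transition state of the cyano member and C4-O9 has covered 40% of the way to its product bond order at the transition state of the trifluoromethyl member. Among the other three, C4-O9 has covered 52% of the way to its product bond order at the transition state of the cyanomethyl member, C4-O9 has covered 58% of the way to its product bond order at the transition state of the 2-furyl member and C4-O9 has covered 39% of the way to its product bond order at the transition state of the difluoromethyl member. The two bonds can be set against each other in the difluoromethyl member: at the transition state of the difluoromethyl member, C2-S3 is further along than C4-O9. Along the path as a whole, the transition state is central in all six members.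

The charges on the ring atoms give the last measure. In rising order of the charge on C4 at the transition state: the cyclopropyl member, 0.13 e, and the 2-furyl member, 0.14 e, and the cyano member, 0.14 e, and the cyanomethyl member, 0.15 e, about the same; the difluoromethyl member, 0.18 e, and the trifluoromethyl member, 0.18 e, about the same. On the atom that receives sulfur, the calculation assigns a charge of -0.05 e on C2 at the transition state of the cyclopropyl member, a charge of -0.11 e on C2 at the transition state of the cyano member and a charge of -0.15 e on C2 at the transition state of the trifluoromethyl member. Next to these stand a charge of -0.07 e on C2 at the transition state of the cyanomethyl member, a charge of -0.08 e on C2 at the transition state of the 2-furyl member and a charge of -0.13 e on C2 at the transition state of the difluoromethyl member. Does the charge on C2 at the transition state go along with the barrier? Among the six members, in seven of the eight pairs that differ in both, the lower barrier in electronic energy above the minimum at the reactant end of the path at ωB97M-V/def2-TZVP//B3LYP-D3(BJ)/def2-SVP in the gas phase goes with the more negative charge on C2 at the transition state, in the other one with the less negative; in four further pairs the barrier differs though that charge does not.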